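How high is the barrier of this step, and what does that number depend on? On the left of `Cl[C:4]([CH:8]=[CH2:7])=[CH2:2].COC(=O)C[CH:1]=[O:5]>>COC(=O)C[C@@H:1]1[CH2:2][C:4](Cl)=[CH:8][CH2:7][O:5]1`, chlorine sits on C4 between C2 and C8, and the aldehyde carbon C1 bears O5 and a methylene that leads to the ester group. C2-C1 and C7-O5 form, C2-C4, C8-C7 and C1-O5 each drop to a single bond, and C4-C8 rises to a double bond. C1, C2, C4, C8, C7 and O5 thus stand in one ring of six atoms. The step drawn here, read from left to right, is a hetero-Diels-Alder reaction of a diene with a heterodienophile.

The forecaster argued that chlorine on C4 did not make the diene a strong donor. The forecaster reasoned that a carbonyl group was a poor partner for a simple diene because its carbon-oxygen pi bond was strong. The forecaster judged the pull of the ester group on the aldehyde to be mild without conjugation. The forecaster reasoned that the diene also had to pay to reach the s-cis arrangement. The barrier should therefore exceed that of an all-carbon cycloaddition with an activated alkene. The forecaster reasoned that the step should run downhill, and that it should release less than the all-carbon case because the lost carbonyl pi bond was strong.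

To fix the convention, unless something else is named, an energy here is an electronic energy at ωB97M-V/def2-TZVP on geometries from B3LYP-D3(BJ)/def2-SVP in the gas phase and a barrier is counted from the separated molecules. On that footing the calculation yields a barrier of 22.3 kcal/mol in electronic energy above the separated molecules at ωB97M-V/def2-TZVP//B3LYP-D3(BJ)/def2-SVP in the gas phase. The blind forecast of 28.0 kcal/mol for the barrier in electronic energy above the separated molecules at ωB97M-V/def2-TZVP//B3LYP-D3(BJ)/def2-SVP in the gas phase lies 5.7 kcal/mol over the calculated value.

Zero-point energy enters next and yields a barrier of 24.7 kcal/mol in electronic energy with zero-point energy above the separated molecules at ωB97M-V/def2-TZVP//B3LYP-D3(BJ)/def2-SVP in the gas phase. Enthalpy then brings a barrier of 23.7 kcal/mol in enthalpy above the separated molecules at ωB97M-V/def2-TZVP//B3LYP-D3(BJ)/def2-SVP in the gas phase. The free energy of activation is the difference in Gibbs free energy between the saddle point and the reactants at a stated temperature and standard state. The harmonic treatment stands at a barrier of 38.8 kcal/mol in free energy (harmonic, 1 atm) above the separated molecules at ωB97M-V/def2-TZVP//B3LYP-D3(BJ)/def2-SVP in the gas phase. Treating the low modes after Grimme brings a barrier of 39.1 kcal/mol in free energy (low modes after Grimme, 1 atm) above the separated molecules at ωB97M-V/def2-TZVP//B3LYP-D3(BJ)/def2-SVP in the gas phase. Moving the standard state brings a barrier of 36.9 kcal/mol in free energy (harmonic, 1 M) above the separated molecules at ωB97M-V/def2-TZVP//B3LYP-D3(BJ)/def2-SVP in the gas phase. Both choices at once bring a barrier of 37.2 kcal/mol in free energy (low modes after Grimme, 1 M) above the separated molecules at ωB97M-V/def2-TZVP//B3LYP-D3(BJ)/def2-SVP in the gas phase.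

Turning to the level of theory, keeping the structures of the saddle point and of the minima on both sides as B3LYP-D3(BJ)/def2-SVP gave them, the barrier in electronic energy above the separated molecules in the gas phase is 15.6 kcal/mol at B3LYP-D3(BJ)/def2-SVP, 14.8 kcal/mol at B3LYP-D3(BJ)/6-31G(d), 19.3 kcal/mol at ωB97X-D/def2-SVP and 22.3 kcal/mol at ωB97M-V/def2-TZVP. Against the geometry's own level, from B3LYP-D3(BJ)/def2-SVP to ωB97X-D/def2-SVP//B3LYP-D3(BJ)/def2-SVP the barrier, counted from the separated molecules, rises by 3.7 kcal/mol; both barriers are in electronic energy in the gas phase. The second comparison reads differently: from B3LYP-D3(BJ)/def2-SVP to B3LYP-D3(BJ)/6-31G(d)//B3LYP-D3(BJ)/def2-SVP the barrier, counted from the separated molecules, moves by 0.8 kcal/mol: the two values count as about the same; both barriers are in electronic energy in the gas phase.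

Continuum solvent comes last, and the barrier, counted from the separated molecules, rises by 2.4 kcal/mol on the way from the gas phase into a conductor-like polarizable continuum model of acetonitrile, at B3LYP-D3(BJ)/def2-SVP, in electronic energy, while the barrier, counted from the separated molecules, rises by 1.9 kcal/mol on the way from the gas phase into the SMD (solvation model based on density) continuum model of acetonitrile, at B3LYP-D3(BJ)/def2-SVP, in electronic energy. In the second solvent, the barrier, counted from the separated molecules, rises by 1.4 kcal/mol on the way from the gas phase into a conductor-like polarizable continuum model of toluene, at B3LYP-D3(BJ)/def2-SVP, in electronic energy, while the barrier, counted from the separated molecules, rises by 1.1 kcal/mol on the way from the gas phase into the SMD (solvation model based on density) continuum model of toluene, at B3LYP-D3(BJ)/def2-SVP, in electronic energy.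

The path closes with a reaction energy that comes to -27.0 kcal/mol in electronic energy between the minima at the two ends of the path at ωB97M-V/def2-TZVP//B3LYP-D3(BJ)/def2-SVP in the gas phase. The geometry level has a reaction energy that comes to -25.0 kcal/mol in electronic energy between the minima at the two ends of the path at B3LYP-D3(BJ)/def2-SVP in the gas phase. Separate molecules give a reaction energy that comes to -29.6 kcal/mol in electronic energy between the separate, relaxed molecules of the two sides at ωB97M-V/def2-TZVP//B3LYP-D3(BJ)/def2-SVP in the gas phase. The blind forecast of -17.0 kcal/mol for the reaction energy in electronic energy between the separate, relaxed molecules of the two sides at ωB97M-V/def2-TZVP//B3LYP-D3(BJ)/def2-SVP in the gas phase lies 12.6 kcal/mol over the calculated value. The transition state computed for this step is the exo one; the endo one lies lower in energy.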